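The forecaster has little on the board: the two structures, the bonds that change, the level, the medium and what is asked. It has no number from the calculation. We start where it starts and write the step as drawn: `C=C/[CH:7]=[N+:3](\C)[CH2-:4].COCC[C:5]#[CH:1]>>C=C[C@@H:7]1[N:3](C)[CH2:4][CH:1]=[C:5]1CCOC`. As drawn, from left to right, this step is a 1,3-dipolar cycloaddition of an azomethine ylide to an alkyne. Partner A is `C=C/[CH:7]=[N+:3](/[CH2-:4])C`, which bears N3, C4 and C7, and partner B is `[CH:1]#[C:5]CCOC`, which bears C1 and C5.

Let us read the drawing slowly. In partner A, N3 carries a formal positive charge and a methyl group. C4 is a methylene end with a formal negative charge. C7 is double-bonded to N3 and carries the vinyl group. In partner B, C1 is the terminal carbon of the triple bond, and C5 carries a chain with an ether oxygen in it. Two bonds form, C7-C5 and C4-C1, and a ring of five atoms closes: N3, C4, C1, C5 and C7. C7-N3 drops to a single bond, and C5-C1 drops to a double bond.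

Now the forecaster's reasoning. The forecaster reasoned that the unsubstituted C4 would bear most of the negative charge. It reasoned that C1 would be the accessible end of the alkyne. Their contact, C4-C1, should be the more advanced one. The vinyl group on C7 was expected to draw charge away from that carbon, and C7-C5 should lag. From this the forecaster inferred a length for each forming bond.

The forecaster judged partner A to be a very reactive, high-energy species. Ring formation was expected to be strongly exothermic, and the forecaster concluded that the transition state would be early. The forecaster thought partner B essentially unactivated, since it saw only an alkyl chain with a remote ether oxygen there. It reasoned that the filled orbital of partner A reaching the empty orbital of partner B would dominate the interaction. Then the forecaster inferred a figure for the barrier.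

We turn to the computed structure. The transition state carries a single imaginary frequency of 310i cm-1, and the path runs in one stage. At the methylene end of the ring, the optimised structure has C4-C1 at 2.35 Å at the transition state. The forecast of 2.22 Å for C4-C1 proved 0.13 Å too short, which counts as a hit. Across the ring stands C7-C5 at 2.60 Å. The forecast of 2.48 Å for C7-C5 proved 0.12 Å too short, which counts as a hit. For scale, we write the finished bonds beside them: C4-C1 at 1.50 Å at the product end of the path and C7-C5 at 1.52 Å.

Lengths give us one view, and we want the bonding as well. Here, by bond order is meant the Wiberg bond order in the IAO basis, by charge the IAO charge, at B3LYP-D3(BJ)/def2-SVP. For the two new contacts, the calculation has a C7-C5 bond order of 0.16 at the transition state and a C4-C1 bond order of 0.26. In the bonds already present in the partners, we read a C7-N3 bond order of 1.28, an N3-C4 bond order of 1.33 and a C5-C1 bond order of 2.61. Set against the whole path, C7-C5 stands at 16% of its change in bond order, and C4-C1 stands at 24% of its change in bond order. On average the two forming bonds stand at 20% of their change in bond order. The blind forecast that the transition state would be early holds: the saddle point is early.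

Now the motion across the pass: C7-C5 makes up 26% of the stretching of the two forming bonds in the imaginary mode, and C4-C1 makes up 74% of the stretching of the two forming bonds in the imaginary mode.

What does it take to bring the partners to this geometry? A word first on the energies we write down: unless something else is named, an energy here is an electronic energy at ωB97M-V/def2-TZVP on geometries from B3LYP-D3(BJ)/def2-SVP in the gas phase and a barrier is counted from the separated molecules. The electronic distortion energy of partner B at B3LYP-D3(BJ)/def2-SVP in the gas phase, 7.5 kcal/mol, is larger than that of partner A, 5.2 kcal/mol. Opposite the distortion stands an electronic interaction energy of -13.6 kcal/mol between the two distorted partners at the transition state at B3LYP-D3(BJ)/def2-SVP in the gas phase.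

Last comes the height of the pass itself. The calculation gives a 6.6 kcal/mol barrier at ωB97M-V/def2-TZVP//B3LYP-D3(BJ)/def2-SVP in the gas phase, in electronic energy, above the complex of the two partners. Next comes a 1.6 kcal/mol barrier at ωB97M-V/def2-TZVP//B3LYP-D3(BJ)/def2-SVP in the gas phase, in electronic energy, above the separated molecules. The blind forecast of 13.0 kcal/mol for the barrier in electronic energy above the separated molecules at ωB97M-V/def2-TZVP//B3LYP-D3(BJ)/def2-SVP in the gas phase proved 11.4 kcal/mol too high.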